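`CC(=O)[C:1]#[N+:8][O-:4].c1ccc([C:6]#[CH:7])nc1`

The bonds to be made are C1-C6 and O4-C7, and no bond has to be broken outright, in `CC(=O)[C:1]#[N+:8][O-:4].c1ccc([C:6]#[CH:7])nc1>>CC(=O)[c:1]1[n:8][o:4][cH:7][c:6]1-c1ccccn1`. The step drawn here, read from left to right, is a 1,3-dipolar cycloaddition of a nitrile oxide to an alkyne.

What does each molecule bring to those bonds? The first, `CC(=O)[C:1]#[N+:8][O-:4]`, is the nitrile oxide. It holds a linear chain of three atoms, C1, N8 and O4, with a triple bond drawn between C1 and N8. N8 carries a formal positive charge and O4 a formal negative charge. C1 bears an acetyl group, joined to it through the carbonyl carbon. The second, `[CH:7]#[C:6]c1ccccn1`, is the alkyne, with a triple bond drawn between C6 and C7. C6 bears a pyridine ring, joined through the ring carbon next to the ring nitrogen. C7 is the terminal carbon and bears one hydrogen.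

Which end meets which? The carbon end of the nitrile oxide, C1, takes the pyridine-bearing carbon C6. The oxygen end, O4, takes the terminal carbon C7. N8 gains no new partner.

What becomes of the bonds already in place? Every pair of atoms bonded on the left stays bonded on the right. C1-N8 and C6-C7 are drawn triple on the left, and neither is triple on the right. At the saddle point, the reacting atoms form a ring of five atoms.

What is new in the product? In `CC(=O)[c:1]1[n:8][o:4][cH:7][c:6]1-c1ccccn1`, a five-membered isoxazole ring has closed, and the formal charges on N8 and O4 are gone. C1 now bears the acetyl group as a ring substituent, C6 the pyridine ring, and C7 its hydrogen.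

Both barriers are electronic energies in the gas phase, counted from the separated molecules, on geometries from B3LYP-D3(BJ)/def2-SVP.

This step's barrier is 15.2 kcal/mol at M06-2X/def2-TZVP and 12.1 kcal/mol at ωB97M-V/def2-TZVP: it moves by -3.1 kcal/mol.

That move has a median of -2.9 kcal/mol in its class (111 steps computed alike) and runs from -3.8 kcal/mol to -1.5 kcal/mol in eight of ten: this step lies inside that span.

For a next step of this class computed alike: add the class's median to the barrier at M06-2X/def2-TZVP and allow for 1.4 kcal/mol: in eight of ten or more of these steps the sum lay that near the barrier at ωB97M-V/def2-TZVP.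

On this step itself 15.2 kcal/mol with the median added gives 12.3 kcal/mol, 0.2 kcal/mol from the 12.1 kcal/mol at ωB97M-V/def2-TZVP: within that allowance; without the median added the miss is 3.1 kcal/mol; this step is itself among the 111 steps counted.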